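`CC[N+:2](=[CH2:1])[O-:9].CCC(=O)/[CH:7]=[CH:8]/C`

Five atoms, C1, N2, O9, C8 and C7, form the ring in which the bonds change at the saddle point of this step: `CC[N+:2](=[CH2:1])[O-:9].CCC(=O)/[CH:7]=[CH:8]/C>>CCC(=O)[C@@H:7]1[CH2:1][N:2](CC)[O:9][C@H:8]1C`

The step drawn here, read from left to right, is a 1,3-dipolar cycloaddition of a nitrone to an alkene.

Which bonds change? On the left, N2 carries a formal positive charge and the ethyl group, O9 a formal negative charge, and C1 is a methylene end. In the other molecule, C7 carries the propanoyl group and C8 the methyl group. Two bonds form, C1-C7 and O9-C8, and a ring closes. C7-C8 drops to a single bond, and C1-N2 drops to a single bond. The transition state is exo, with the propanoyl carbonyl group s-trans to the reacting C7-C8 double bond.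

Where do the structures come from? The saddle point and the minima on both sides were optimised at B3LYP-D3(BJ)/def2-SVP, and every other level here is a single point on those geometries.

What barrier does each level give for this one saddle point? For all that comes, unless the sentence names something else, read every energy as electronic energy at B3LYP-D3(BJ)/def2-SVP in the gas phase and every barrier as measured from the separated molecules. The geometry's own level opens the series with a barrier that comes to 6.6 kcal/mol in electronic energy above the separated molecules at B3LYP-D3(BJ)/def2-SVP in the gas phase. Keeping the same basis set, the next single point gives a barrier that comes to 5.3 kcal/mol in electronic energy above the separated molecules at PBE0-D3(BJ)/def2-SVP//B3LYP-D3(BJ)/def2-SVP in the gas phase. A further functional, taken with its first basis set, gives a barrier that comes to 7.3 kcal/mol in electronic energy above the separated molecules at M06-2X/6-31G(d)//B3LYP-D3(BJ)/def2-SVP in the gas phase. Its second basis set gives a barrier that comes to 11.2 kcal/mol in electronic energy above the separated molecules at M06-2X/def2-TZVP//B3LYP-D3(BJ)/def2-SVP in the gas phase. The series closes with a barrier that comes to 10.8 kcal/mol in electronic energy above the separated molecules at ωB97X-D/6-311+G(d,p)//B3LYP-D3(BJ)/def2-SVP in the gas phase.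

What happens to the energy of the two sides, taken in the same order? The calculation starts with a reaction energy of -28.8 kcal/mol in electronic energy between the separate, relaxed molecules of the two sides at B3LYP-D3(BJ)/def2-SVP in the gas phase. The next single point yields a reaction energy of -36.0 kcal/mol in electronic energy between the separate, relaxed molecules of the two sides at PBE0-D3(BJ)/def2-SVP//B3LYP-D3(BJ)/def2-SVP in the gas phase. Then comes a reaction energy of -39.1 kcal/mol in electronic energy between the separate, relaxed molecules of the two sides at M06-2X/6-31G(d)//B3LYP-D3(BJ)/def2-SVP in the gas phase. After it stands a reaction energy of -31.7 kcal/mol in electronic energy between the separate, relaxed molecules of the two sides at M06-2X/def2-TZVP//B3LYP-D3(BJ)/def2-SVP in the gas phase. The last entry in the series is a reaction energy of -31.3 kcal/mol in electronic energy between the separate, relaxed molecules of the two sides at ωB97X-D/6-311+G(d,p)//B3LYP-D3(BJ)/def2-SVP in the gas phase.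

How large is the shift in the barrier at each level, set against the level of the geometry? Along the same series, from B3LYP-D3(BJ)/def2-SVP to PBE0-D3(BJ)/def2-SVP//B3LYP-D3(BJ)/def2-SVP the barrier, counted from the separated molecules, falls by 1.3 kcal/mol; both barriers are in electronic energy in the gas phase. For the next single point, from B3LYP-D3(BJ)/def2-SVP to M06-2X/6-31G(d)//B3LYP-D3(BJ)/def2-SVP the barrier, counted from the separated molecules, moves by 0.7 kcal/mol: the two values count as about the same; both barriers are in electronic energy in the gas phase. With its second basis set, from B3LYP-D3(BJ)/def2-SVP to M06-2X/def2-TZVP//B3LYP-D3(BJ)/def2-SVP the barrier, counted from the separated molecules, rises by 4.6 kcal/mol; both barriers are in electronic energy in the gas phase. For the closing level of the series, from B3LYP-D3(BJ)/def2-SVP to ωB97X-D/6-311+G(d,p)//B3LYP-D3(BJ)/def2-SVP the barrier, counted from the separated molecules, rises by 4.2 kcal/mol; both barriers are in electronic energy in the gas phase.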